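The hydrogen member is `O=c1o[cH:4][c:2](C(F)(F)F)[cH:9][cH:6]1.[CH:5]#[CH:3]>>O=C1O[C@@H:4]2[C:2](C(F)(F)F)=[CH:9][C@H:6]1[CH:5]=[CH:3]2`, and the oxazol-2-yl member is `O=c1o[cH:4][c:2](C(F)(F)F)[cH:9][cH:6]1.c1coc([C:3]#[CH:5])n1>>O=C1O[C@@H:4]2[C:2](C(F)(F)F)=[CH:9][C@H:6]1[CH:5]=[C:3]2c1ncco1`.

Each of the two reactions drawn here, read from left to right, is a Diels-Alder reaction of a 2-pyrone with an alkyne.

Same in both: the pyrone, a ring of six atoms with a lactone in it. Going round from the ring oxygen, the ring runs through C4, C2, C9, C6 and the carbonyl carbon, with a trifluoromethyl group on C2. The diene has double bonds drawn at C2-C4 and C6-C9, and its ends are C4, next to the ring oxygen, and C6, next to the carbonyl carbon. The alkyne supplies C5 and C3, joined by a triple bond, and C5 carries a hydrogen in both members.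

Two bonds form, C6-C5 and C4-C3, and no bond breaks as drawn. C2-C4 and C6-C9 each drop to a single bond, C9-C2 rises to a double bond, and the triple bond C5-C3 becomes a double bond.

The one change is the group on C3. The hydrogen member has a hydrogen there. The oxazol-2-yl member has an oxazole ring, attached through the carbon between its oxygen and nitrogen. So the varied group sits directly on a reacting atom, the one that gains the new bond to C4.

Each product is a bicycle with bridgeheads C4 and C6. Three bridges link them: the ring oxygen with the carbonyl carbon, the pair C2 and C9, and the pair C3 and C5. The trifluoromethyl group stays on C2, and the varied group stays on C3.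

The two barriers have the same kind of zero: the separated molecules; gaps of 1.0 kcal/mol or less are left uncalled; both media use one set of geometries, optimised in the gas phase; all barriers here are electronic energies from one level, B3LYP-D3(BJ)/def2-SVP.

In the gas phase one finds a barrier of 18.4 kcal/mol for the hydrogen member and of 13.9 kcal/mol for the oxazol-2-yl member, a gap of 4.5 kcal/mol with the oxazol-2-yl member as the lower.

The hydrogen member's barrier stands at 19.1 kcal/mol and the oxazol-2-yl member's at 16.3 kcal/mol in a conductor-like polarizable continuum model of acetonitrile; the gap is 2.8 kcal/mol, and the lower barrier is the oxazol-2-yl member's.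

The barriers move by +0.7 kcal/mol for the hydrogen member and by +2.4 kcal/mol for the oxazol-2-yl member between the gas phase and the conductor-like model of acetonitrile; the oxazol-2-yl member's barrier less the hydrogen member's makes a gap of -4.5 kcal/mol before the change and of -2.8 kcal/mol after, a move of 1.7 kcal/mol.

Taking the counted pairs of the class together, 533 pairs of 315 reactions, the sizes of the moves have these medians: 1.2 kcal/mol for a barrier, 0.5 kcal/mol for a gap; for eight of ten gaps the move is 0.9 kcal/mol or less; the order that is called in the gas phase, in 344 pairs, stands in the conductor-like model of acetonitrile in 308, is turned round in none and is too close to call in 36; this pair is one of those counted.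

Where a further pair of the class comes in, what the gap is in the gas phase serves as the estimate in the conductor-like model of acetonitrile, and eight of ten stay within 0.9 kcal/mol of that; the barriers themselves move at least twice as far: 1.2 kcal/mol in the median against 0.5 kcal/mol; these numbers leave aside how near the continuum model comes to the truth.

With 1.7 kcal/mol, the move of this pair's gap lies beyond the allowance of 0.9 kcal/mol; and the order stands: the lower barrier is the oxazol-2-yl member's in the gas phase and in the conductor-like model of acetonitrile.

How often such an estimate holds was counted on some computed cases of the class; for further cases it may hold less often.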